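The first thing on the board is the pair of structures: `CCS[C@@:10](C)([N@H+:5]([C@@H](C[C@H](O)c1ccc(Cl)cc1)C(=O)O)[C@@H](C)c1ccccc1)[O-:8].c1c[c:11](=[O:9])[nH:3]cc1>>Clc1ccc(cc1)[C@H](C[C@@H](C(=O)O)[N:5]([C@@H](C)c1ccccc1)[C@:10](SCC)([OH:8])C)O.[OH:9][c:11]1[n:3]cccc1`.

The forecaster pictured the pyridone as a bridge across N5 and O8, and it judged that span comfortable for two atoms on one carbon.

Let us read the labels. On the left, C10 carries O8 with a formal negative charge and N5 with a formal positive charge, and N5 bears H5. Beside it stands the pyridone, with H3 on the ring nitrogen N3 and O9 double-bonded to C11. On the right, the former H3 sits on O8, the former H5 sits on O9, and both formal charges are gone. Two bonds form, O8-H3 and H5-O9, and two break, N5-H5 and N3-H3.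

Now back to the forecaster's reasoning. The forecaster reasoned that a charge pair in the gas phase would lie very high in energy. It argued that quenching those charges would give a large driving force. O8 should be the strongest base present by far, and H3 should be pulled toward O8 in the reactant. The reactant minimum should then be shallow, bound only by two strong contacts. The cost to the pyridone should be much less than the gain from quenching the charges. The forecaster expected free-energy corrections to shrink the barrier further.

For the lengths, the alkoxide oxygen should pull hardest. H3 should then be the further advanced proton, and N3-H3 should be clearly stretched at the transition state. Loss of H3 from N3 should give the ring pyridonate character, and O9 should then become basic enough to pull H5 off N5. H5 should be the less advanced proton, and H5-O9 should stay longer than a covalent bond.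

Now we turn to the calculation.

The change drawn is a proton relay by way of 2-pyridone that turns a zwitterionic tetrahedral adduct into the neutral form.

Behind the coordinates and energies stands a neural network potential, OrbMol v2.

The measure is gas-phase free energy (1 atm, 298 K, low modes after Grimme), from the minimum at the start of the path; in that minimum the molecules form a single complex.

The step comes with a -12.9 kcal/mol reaction energy from one end of the path to the other, the products lying together as one complex. How high is the saddle point? The calculation finds a 1.6 kcal/mol barrier. The blind forecast of 2.0 kcal/mol for the barrier lies 0.4 kcal/mol over the calculated value. The start is one located arrangement of the partners, in one conformer, which need not be the lowest.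

Next comes the geometry of that saddle point. GFN2-xTB supplied the Wiberg bond orders. We take H3 and its bond to the pyridone nitrogen: the reactant has an N3-H3 separation of 1.04 Å at the path's start, and the saddle point has N3-H3 at 1.33 Å at the transition state. The guess of 1.30 Å for N3-H3 is 0.03 Å shorter than the calculated value. On the far side of the same proton, the transition state shows O8-H3 of length 1.17 Å at the transition state, and the product shows O8-H3 at 0.99 Å at the product end. Turning to H5 on N5, we find N5-H5 of length 1.05 Å at the reactant end of the path in the reactant and an N5-H5 distance of 1.12 Å in the transition state in the saddle-point structure. N5-H5 in the transition state, 1.12 Å, is shorter than N3-H3, 1.33 Å.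

How far have the bonds changed in that one structure? For H3, we have a bond order of 0.38 for N3-H3 in the transition structure and a bond order of 0.49 for O8-H3. For H5, we have a bond order of 0.66 for N5-H5 and a bond order of 0.22 for H5-O9. The two carbon-oxygen bonds carry a bond order of 1.13 for C10-O8 and a bond order of 1.37 for O9-C11.

One length remains, on the pyridone oxygen: the product has H5-O9 measuring 0.98 Å at the path's end, and the saddle point has H5-O9 at 1.45 Å in the transition state. The forecast of 1.40 Å for H5-O9 is 0.05 Å shorter than the calculated value. The potential mimics ωB97M-V with def2-TZVPD. The energy of the saddle point was lowered by three tenths of a kcal/mol, a shift fitted to DFT on like steps. A hydrogen bond that is not drawn joins the former H5 to a carbonyl oxygen of the substrate at the end.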